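The 4-bromophenyl member: `[CH:4]#[CH:5].Brc1ccc([S:6][OH:1])cc1>>Brc1ccc([S@@:6]([CH:5]=[CH2:4])=[O:1])cc1`. The 4-(methoxycarbonyl)phenyl member: `[CH:4]#[CH:5].COC(=O)c1ccc([S:6][OH:1])cc1>>COC(=O)c1ccc([S@:6]([CH:5]=[CH2:4])=[O:1])cc1`. Taken from left to right as drawn, each of the two reactions is a syn addition of a sulfenic acid to an alkyne over five centres, giving the vinyl sulfoxide.

The one change between the two structures is the aryl group on S6: a 4-bromophenyl group in the 4-bromophenyl member, a 4-(methoxycarbonyl)phenyl group in the 4-(methoxycarbonyl)phenyl member. On the left-hand side of each reaction stand two molecules: the alkyne, whose carbons are C4 and C5, each carrying a hydrogen, and the sulfenic acid, in which S6 holds the ring and O1, and O1 holds H1. On the right-hand side stands one molecule, the vinyl sulfoxide, in which S6 holds the ring, O1 and a vinyl group attached through C5. In both members the right-hand side has two bonds that the left-hand side lacks, C4-H1 and C5-S6, and O1-H1 is gone. C4-C5 is drawn triple on the left and double on the right; the sulfur-oxygen bond is drawn single on the left and double on the right. On both sides the changed aryl group stands directly on S6, an atom whose bonds change. Its bromine atom or ester group is further off, across the ring from the carbon bonded to S6.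

Either member's reaction energy is a difference between the separate, relaxed molecules of the two sides: right-hand side less left-hand side; in the solvent model no structure is relaxed again: reactants and products stand as optimised in the gas phase; reaction energies are ranked with their signs, the more negative being the lower, and not ranked at 1.0 kcal/mol or less apart; the reaction energies compared are electronic ones, from the single level B3LYP-D3(BJ)/def2-SVP. Taken in the gas phase, the reaction energy is -26.1 kcal/mol in the 4-bromophenyl member's case and -25.2 kcal/mol in the 4-(methoxycarbonyl)phenyl member's; neither is named as the lower, since 0.9 kcal/mol is too close to call. The 4-bromophenyl member has a reaction energy of -24.3 kcal/mol in a conductor-like polarizable continuum model of acetonitrile, the 4-(methoxycarbonyl)phenyl member one of -23.1 kcal/mol; the difference comes to 1.2 kcal/mol, and the lower value belongs to the 4-bromophenyl member. Run the 4-(methoxycarbonyl)phenyl member's reaction forwards and the 4-bromophenyl member's backwards, on paper: the energy of that exchange is the 4-(methoxycarbonyl)phenyl member's reaction energy less the 4-bromophenyl member's. The 4-bromophenyl member's reaction energy shifts by +1.8 kcal/mol between the gas phase and the conductor-like model of acetonitrile; the 4-(methoxycarbonyl)phenyl member's shifts by +2.1 kcal/mol; the difference was +0.9 kcal/mol and becomes +1.2 kcal/mol: a change of 0.3 kcal/mol. For 217 counted pairs from 172 reactions of the class, a reaction energy shifts by 0.7 kcal/mol in the median, a difference by 0.5 kcal/mol (sizes only); eight in ten differences change by 0.9 kcal/mol at most; of 144 pairs with a lower member in the gas phase, that member is still the lower in the conductor-like model of acetonitrile in 133, the other one in none, and the call is too close in 11; the pairs counted for the class include this pair. Looking ahead to the next pair of this class, no correction is applied: the difference in the gas phase is taken over in the conductor-like model of acetonitrile, and eight times out of ten that misses by 0.9 kcal/mol or less; the lower member stays the lower in 133 of 144 pairs that can be ranked; for a single reaction energy the median shift is 0.7 kcal/mol: above a difference's 0.5 kcal/mol, yet under twice that; whether the continuum model is right in itself, these counts do not say. This pair's own difference changes by 0.3 kcal/mol between the two settings, within the rule's 0.9 kcal/mol; in the gas phase no lower member can be named, while in the conductor-like model of acetonitrile the 4-bromophenyl member lies lower.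

How often such an estimate holds was counted on some computed cases of the class; for further cases it may hold less often.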